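Read from `[CH:3]#[N+:8][CH2-:5].c1ccc(CC[C:2]#[CH:6])cc1>>c1ccc(CC[C:2]2=[CH:6][CH:3]=[N:8][CH2:5]2)cc1`, one hydrogen sits on C3, two hydrogens on C5 and one hydrogen on C6, while C2 bears a two-carbon chain that ends in a phenyl ring. As drawn, from left to right, this step is a 1,3-dipolar cycloaddition of a nitrile ylide to an alkyne.

What are the two molecules on the left? The ylide `[CH:3]#[N+:8][CH2-:5]` is a chain of three heavy atoms: C3, N8 and C5. A triple bond joins C3 to N8, N8 carries a formal positive charge, and C5 carries a formal negative charge. The alkyne `[CH:6]#[C:2]CCc1ccccc1` has its triple bond at the end of the molecule, with C6 as the end carbon. Two methylene groups link C2 to the phenyl ring.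

What stands on the right? The product `[CH:3]1=[N:8][CH2:5][C:2](CCc2ccccc2)=[CH:6]1` is a single molecule with no formal charges. Its five-membered ring consists of C2, C6, C3, N8 and C5.

Which bonds are new? C3-C6 forms between the carbon of the ylide that bears one hydrogen and the end carbon of the alkyne. C5-C2 forms between the methylene end of the ylide and the carbon of the alkyne that bears the chain.

Which bonds are gone? Both triple bonds are gone. C6-C2 is drawn as a double bond in the ring, and N8 has a double bond to C3.

Reaction energies are differences between the separate, relaxed molecules of the two sides; one set of geometries, optimised at B3LYP-D3(BJ)/def2-SVP, serves both levels; all energies are electronic energies in the gas phase.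

For this step the calculation gives a reaction energy of -93.3 kcal/mol at B3LYP-D3(BJ)/def2-SVP and of -95.8 kcal/mol at ωB97M-V/def2-TZVP, a shift of -2.5 kcal/mol.

Within the class, over 296 counted steps, the shift has its median at -2.9 kcal/mol; -4.5 kcal/mol to -2.2 kcal/mol holds eight of ten; this step is among those counted and lies inside that span.

For a further step in this class, the class's rule gives that step's reaction energy at ωB97M-V/def2-TZVP as the one at B3LYP-D3(BJ)/def2-SVP less 2.9 kcal/mol, usually to within 1.6 kcal/mol, as far as that span reaches from the median; the margin is on the shift between the two levels alone, not on how accurate either level is.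

Worked on this step, -93.3 kcal/mol less 2.9 kcal/mol makes -96.2 kcal/mol; the calculation at ωB97M-V/def2-TZVP has -95.8 kcal/mol; the two values lie 0.4 kcal/mol apart, inside the margin.

How often such an estimate holds was counted on some computed cases of the class; for further cases it may hold less often.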